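`CC(C)C[C:3]#[N+:6][CH-:5][C:4](C)=[CH2:2]`

C3-C2 has to be made and nothing has to be broken outright in `CC(C)C[C:3]#[N+:6][CH-:5][C:4](C)=[CH2:2]>>CC(C)C[C:3]1=[N:6][CH:5]=[C:4](C)[CH2:2]1`; the double bond C4-C2 and the triple bond C3-N6 each give up one of their bonds. As drawn, from left to right, this step is a 1,5-electrocyclisation of a C-vinyl nitrile ylide.

What stands on the left? An open chain in the order C3, N6, C5, C4, C2. N6 carries the formal positive charge and C5 the formal negative charge. C3 bears an isobutyl group and no hydrogen, C5 bears one hydrogen, C4 bears a methyl group, and C2 is a methylene end with two hydrogens.

What stands on the right? A neutral five-membered ring of C3, N6, C5, C4 and C2, with no formal charge on any atom. The two ends of the chain are now neighbours, and N6 is the one nitrogen of the ring.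

Where do the double bonds of the ring stand? C5-C4 rises to a double bond. C3-N6 is the other double bond of the ring. C2 is a ring methylene between C3 and C4.

One set of geometries, optimised at B3LYP-D3(BJ)/def2-SVP, serves both levels; the comparison is of electronic energies in the gas phase; a reaction energy is the difference between the reactant and the product, each at its lowest located minimum. At M06-2X/def2-TZVP this step's reaction energy is -44.8 kcal/mol; at ωB97M-V/def2-TZVP it is -48.9 kcal/mol: a shift of -4.1 kcal/mol. Within the class, over 99 counted steps, the same change of level shifts the reaction energy by -3.9 kcal/mol in the median, by -4.2 kcal/mol to -3.2 kcal/mol in eight of ten; among those counted, this step lies inside that span. With a further step of this class in hand, the class's rule gives its reaction energy at ωB97M-V/def2-TZVP as the one at M06-2X/def2-TZVP less 3.9 kcal/mol, with a margin of 0.7 kcal/mol (how far the span above reaches from its median); such a margin covers the move from one level to the other and says nothing of the error left at the second. Applied to this step, the rule turns -44.8 kcal/mol into -48.7 kcal/mol (less 3.9 kcal/mol); the value computed at ωB97M-V/def2-TZVP is -48.9 kcal/mol; 0.2 kcal/mol apart, inside the margin.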